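Question: which bonds change in this ring closure, and what does the calculation give for its barrier? Bonds to make and break, by their labels, from the reaction `C[C:1](/[CH:2]=[C:6](/c1ccco1)[CH:4]=[CH2:7])=[C:8]=O>>C[C:1]1=[CH:2][C:6](c2ccco2)=[CH:4][CH2:7][C:8]1=O`: C8-C7 is to be made, and none is to be broken. As drawn, from left to right, this step is a six-electron ring closure of a dienylketene to a cyclohexa-2,4-dienone. The reactant `[CH2:7]=[CH:4]/[C:6](=[CH:2]\[C:1](C)=[C:8]=O)c1ccco1` is an open chain. C1 carries a methyl group and is double-bonded to C8, the ketene carbon, which carries the oxygen. C1 is single-bonded to C2, a carbon with one hydrogen, and C2 is double-bonded to C6. C6 carries a furyl group and is single-bonded to C4, and C4, with one hydrogen, is double-bonded to C7, a methylene end. The product `C[C:1]1=[CH:2][C:6](c2ccco2)=[CH:4][CH2:7][C:8]1=O` is a six-membered ring with C8 as its ketone carbon. C8-C7 forms between the ketene carbon and the methylene end. C8-C1 drops to a single bond; C1-C2 rises to a double bond; C2-C6 drops to a single bond; C6-C4 rises to a double bond; C4-C7 drops to a single bond. The geometries are those optimised in the gas phase, and a solvent model enters by single-point energies on them; barriers are told in electronic energy, at B3LYP-D3(BJ)/def2-SVP; every barrier is taken from the minimum at the reactant end of the path. This step has a barrier of 6.5 kcal/mol in the gas phase and one of 6.4 kcal/mol in a conductor-like polarizable continuum model of toluene; the shift with the change of medium is -0.1 kcal/mol. With 67 steps of this class counted, the median shift of the barrier is -0.2 kcal/mol; eight of ten lie between -0.3 kcal/mol and -0.1 kcal/mol; this step belongs to those counted and lies at the upper edge of that span. Should a further step of the class come up, to get the barrier in the conductor-like model of toluene, take 0.2 kcal/mol off the one in the gas phase, plus or minus 0.1 kcal/mol (so far does the span reach from its median); the margin speaks of the shift alone and leaves open whether the continuum model is right. For the step at hand, 6.5 kcal/mol less 0.2 kcal/mol gives 6.3 kcal/mol; in the conductor-like model of toluene the calculation finds 6.4 kcal/mol, so that 0.1 kcal/mol lies between the two, inside the margin; the barrier in the gas phase, left as it is, lies just as far from the value computed in the conductor-like model of toluene, 0.1 kcal/mol.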